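Start with what the drawn structures show. The diene `Br/[CH:2]=[CH:9]/[CH:1]=[CH2:8]` carries a bromine on C2, one end of its four-carbon chain; the other end, C8, is a plain methylene. In the alkene partner `CC/[CH:7]=[CH:6]/C=O`, C6 bears the aldehyde group and C7 bears an ethyl group. The product `CC[C@@H:7]1[CH2:8][CH:1]=[CH:9][C@H:2](Br)[C@H:6]1C=O` is a six-membered carbocycle, so the connections can be read off atom by atom. C8-C7 forms, joining the methylene end to the carbon with the ethyl group. C2-C6 forms, which places the bromine-bearing carbon next to the aldehyde-bearing one. Inside the old diene, C8-C1 drops to a single bond, and C9-C2 drops to a single bond. Between them, C1-C9 rises to a double bond. In the old alkene, C7-C6 drops to a single bond.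

What does the saddle point look like? In the optimised structure the reacting atoms form a ring of six atoms, the approach is exo, and the diene is s-cis. The geometries of this saddle point and of the minima on both sides were found at B3LYP-D3(BJ)/def2-SVP; the other levels are single points on those geometries.

A sceptic now asks three things. How high is the barrier? How does that number depend on the level named beside it? And what does the reaction energy come to at each level?

Before any energy, the convention has to be fixed: the level is B3LYP-D3(BJ)/def2-SVP in the gas phase and the energies are given in electronic energy, unless something else is named; a barrier is counted from the separated molecules.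

The shifts are taken ahead of the barriers themselves. Keeping the name of the method and changing the basis set comes next to the geometry's own level: in electronic energy in the gas phase, the change from B3LYP-D3(BJ)/def2-SVP to B3LYP-D3(BJ)/6-31G(d)//B3LYP-D3(BJ)/def2-SVP moves the barrier, counted from the separated molecules, by 0.6 kcal/mol, which counts as about the same. What about the third level? There, in electronic energy in the gas phase, the change from B3LYP-D3(BJ)/def2-SVP to M06-2X/def2-TZVP//B3LYP-D3(BJ)/def2-SVP raises the barrier, counted from the separated molecules, by 6.3 kcal/mol.

With the shifts known, the barriers themselves can be set out in that order: with the saddle point and the minima on both sides kept as optimised at B3LYP-D3(BJ)/def2-SVP, the barrier in electronic energy above the separated molecules in the gas phase comes to 11.6 kcal/mol at B3LYP-D3(BJ)/def2-SVP, 11.0 kcal/mol at B3LYP-D3(BJ)/6-31G(d) and 17.9 kcal/mol at M06-2X/def2-TZVP.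

The reaction energy remains to be asked about. The geometry's own level yields a -42.5 kcal/mol reaction energy in electronic energy between the separate, relaxed molecules of the two sides at B3LYP-D3(BJ)/def2-SVP in the gas phase. The single points with the other basis set give a -42.1 kcal/mol reaction energy in electronic energy between the separate, relaxed molecules of the two sides at B3LYP-D3(BJ)/6-31G(d)//B3LYP-D3(BJ)/def2-SVP in the gas phase. For the third level the calculation finds a -40.7 kcal/mol reaction energy in electronic energy between the separate, relaxed molecules of the two sides at M06-2X/def2-TZVP//B3LYP-D3(BJ)/def2-SVP in the gas phase.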